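In `[F:7][C:4][F:5].CC(C)(c1cccc(F)c1)[C:6]#[CH:1]>>CC(C)(c1cccc(F)c1)[C:6]1=[CH:1][C@@:4]1([F:7])[F:5]`, the bonds to be made are C4-C1 and C4-C6, and the drawn bond whose order changes is C1-C6. The step drawn here, read from left to right, is an addition of a singlet carbene to an alkyne (a cyclopropene forms).

The carbene is `[F:7][C:4][F:5]`, difluorocarbene. Its carbon, C4, carries two atoms, F5 and F7; as drawn, it has two bonds and no formal charge, and it bears no hydrogen. The alkyne is `[CH:1]#[C:6]C(C)(C)c1cccc(F)c1`, and its triple bond runs between C1 and C6. These two carbons are unlike as drawn. C1 is the terminal carbon and bears one hydrogen. C6 bears a quaternary carbon, which in turn holds two methyl groups and a phenyl ring. That ring has one fluorine on it, meta to the quaternary carbon. The methyl groups and the ring are substituents of the alkyne, and none of their bonds stands among those that change in this step.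

The drawn equation has two reactants and one product, and every atom of both reactants appears in that product. Each of C1 and C6 gains one new bond, and both of these bonds end on C4, so a ring closes. The product, `CC(C)([C:6]1=[CH:1][C:4]1([F:7])[F:5])c1cccc(F)c1`, is a cyclopropene with a new three-membered ring of C1, C4 and C6. In that ring C1-C6 is a double bond as drawn. C4 is now a ring carbon with four single bonds, two to the alkene carbons and two to F5 and F7, C1 bears its hydrogen, and C6 bears the quaternary carbon.

Counted from the separated molecules: electronic energies, gas phase, geometries from B3LYP-D3(BJ)/def2-SVP throughout. The barrier of this step: 10.4 kcal/mol at M06-2X/def2-TZVP; 12.3 kcal/mol at ωB97M-V/def2-TZVP; the move, +1.9 kcal/mol. Over 46 steps of the class, computed alike, that change has a median of +1.6 kcal/mol; its middle eight tenths run from +1.0 kcal/mol to +1.9 kcal/mol: this step lies at the upper edge of that span. The barrier at M06-2X/def2-TZVP with the class's median added came within 0.6 kcal/mol of the barrier at ωB97M-V/def2-TZVP in eight of ten or more of these steps: allow for as much on a next step of the class. On this step itself 10.4 kcal/mol with the median added gives 12.0 kcal/mol, 0.3 kcal/mol from the 12.3 kcal/mol at ωB97M-V/def2-TZVP: within that allowance; with nothing added the two barriers lie 1.9 kcal/mol apart; this step is itself among the 46 steps counted.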